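The groups on the reacting atoms can be read straight from the drawing: `C/[CH:2]=[N+:6](/C)[O-:5].CC[CH:9]=[C:1](C)C>>CC[C@H:9]1[O:5][N:6](C)[C@@H:2](C)[C:1]1(C)C`. On the left, C2 carries one methyl group and one hydrogen, and it is double-bonded to the positively charged N6, which bears a methyl group and the formally negative oxygen O5. On the alkene, C9 carries an ethyl group and one hydrogen, while its double-bond partner C1 carries two methyl groups.

The step drawn here, read from left to right, is a 1,3-dipolar cycloaddition of a nitrone to an alkene.

Two bonds form, C2-C1 and O5-C9, and they close a five-membered ring of C1, C2, N6, O5 and C9. C2-N6 drops to a single bond, and so does C1-C9. The transition state in question is the exo one, with its reacting atoms in a ring of five.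

The forecaster reasoned that the step traded two pi bonds for two sigma bonds, so the step should be strongly downhill. The forecaster judged that C1 would become a quaternary centre bonded to the methyl-bearing C2. That arrangement should lift the barrier above that of a simple terminal alkene. It should also trim the energy released, and the reaction should stay downhill but less so than for a simple alkene. The forecaster concluded that the barrier would lie near the upper end for unactivated alkenes.

Here the level is ωB97M-V/def2-TZVP//B3LYP-D3(BJ)/def2-SVP in the gas phase, energies are told in electronic energy and a barrier is measured from the separated molecules, save where something else is named. The calculation finds a 19.4 kcal/mol barrier at ωB97M-V/def2-TZVP//B3LYP-D3(BJ)/def2-SVP in the gas phase, in electronic energy, above the separated molecules. The blind forecast of 19.0 kcal/mol for the barrier in electronic energy above the separated molecules at ωB97M-V/def2-TZVP//B3LYP-D3(BJ)/def2-SVP in the gas phase proved 0.4 kcal/mol too low, which counts as a hit.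

The same saddle point can be quoted in other kinds of energy. Zero-point energy is the vibrational energy that a molecule retains even in its lowest vibrational state. Including that term yields a 21.2 kcal/mol barrier at ωB97M-V/def2-TZVP//B3LYP-D3(BJ)/def2-SVP in the gas phase, in electronic energy with zero-point energy, above the separated molecules. Moving to enthalpy brings a 20.2 kcal/mol barrier at ωB97M-V/def2-TZVP//B3LYP-D3(BJ)/def2-SVP in the gas phase, in enthalpy, above the separated molecules. Free energy then gives a 35.7 kcal/mol barrier at ωB97M-V/def2-TZVP//B3LYP-D3(BJ)/def2-SVP in the gas phase, in free energy (harmonic, 1 atm), above the separated molecules. The treatment of low modes after Grimme leaves a 35.5 kcal/mol barrier at ωB97M-V/def2-TZVP//B3LYP-D3(BJ)/def2-SVP in the gas phase, in free energy (low modes after Grimme, 1 atm), above the separated molecules. The standard state comes next, with a 33.8 kcal/mol barrier at ωB97M-V/def2-TZVP//B3LYP-D3(BJ)/def2-SVP in the gas phase, in free energy (harmonic, 1 M), above the separated molecules and, for the Grimme treatment, a 33.6 kcal/mol barrier at ωB97M-V/def2-TZVP//B3LYP-D3(BJ)/def2-SVP in the gas phase, in free energy (low modes after Grimme, 1 M), above the separated molecules.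

The level of theory is the next thing to vary. Keeping the structures of the saddle point and of the minima on both sides as B3LYP-D3(BJ)/def2-SVP gave them, the barrier in electronic energy above the separated molecules in the gas phase is 13.5 kcal/mol at B3LYP-D3(BJ)/def2-SVP, 18.4 kcal/mol at PBE0-D3(BJ)/def2-TZVP, 19.3 kcal/mol at ωB97X-D/6-311+G(d,p), 21.6 kcal/mol at ωB97X-D/def2-TZVP and 19.4 kcal/mol at ωB97M-V/def2-TZVP. Set against the geometry's own level, going from B3LYP-D3(BJ)/def2-SVP to PBE0-D3(BJ)/def2-TZVP//B3LYP-D3(BJ)/def2-SVP, in electronic energy in the gas phase, raises the barrier, counted from the separated molecules, by 4.9 kcal/mol. In the same comparison, going from B3LYP-D3(BJ)/def2-SVP to ωB97X-D/6-311+G(d,p)//B3LYP-D3(BJ)/def2-SVP, in electronic energy in the gas phase, raises the barrier, counted from the separated molecules, by 5.8 kcal/mol, and going from B3LYP-D3(BJ)/def2-SVP to ωB97X-D/def2-TZVP//B3LYP-D3(BJ)/def2-SVP, in electronic energy in the gas phase, raises the barrier, counted from the separated molecules, by 8.1 kcal/mol.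

Continuum media come last. The barrier, counted from the separated molecules, rises by 3.6 kcal/mol on the way from the gas phase into a conductor-like polarizable continuum model of acetonitrile, at B3LYP-D3(BJ)/def2-SVP, in electronic energy, and the barrier, counted from the separated molecules, rises by 3.8 kcal/mol on the way from the gas phase into the SMD (solvation model based on density) continuum model of acetonitrile, at B3LYP-D3(BJ)/def2-SVP, in electronic energy. In the other solvent, the barrier, counted from the separated molecules, rises by 2.0 kcal/mol on the way from the gas phase into a conductor-like polarizable continuum model of toluene, at B3LYP-D3(BJ)/def2-SVP, in electronic energy, and the barrier, counted from the separated molecules, rises by 3.0 kcal/mol on the way from the gas phase into the SMD (solvation model based on density) continuum model of toluene, at B3LYP-D3(BJ)/def2-SVP, in electronic energy.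

The step leads to its product ring. The calculation has a reaction energy of -20.3 kcal/mol at B3LYP-D3(BJ)/def2-SVP in the gas phase, in electronic energy, between the minima at the two ends of the path. It also has a reaction energy of -27.1 kcal/mol at ωB97M-V/def2-TZVP//B3LYP-D3(BJ)/def2-SVP in the gas phase, in electronic energy, between the minima at the two ends of the path. The step shows a reaction energy of -32.4 kcal/mol at ωB97M-V/def2-TZVP//B3LYP-D3(BJ)/def2-SVP in the gas phase, in electronic energy, between the separate, relaxed molecules of the two sides. The blind forecast of -24.0 kcal/mol for the reaction energy in electronic energy between the separate, relaxed molecules of the two sides at ωB97M-V/def2-TZVP//B3LYP-D3(BJ)/def2-SVP in the gas phase proved 8.4 kcal/mol too high.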